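I start with the molecule as drawn: `C[CH:4](C)[O:6][CH2:5][NH:1]C=O`. C4 is the central carbon of an isopropyl group. It carries two methyl groups, one hydrogen and the ether oxygen O6. O6 is joined to the methylene carbon C5. C5 is joined to N1. N1 carries one hydrogen and a formyl group. So the chain I care about runs C4, O6, C5, N1.

Now the products: `C[CH:4](C)[NH:1]C=O` and `[O:6]=[CH2:5]`. In the amide product the isopropyl carbon sits directly on nitrogen. C5 and O6 have left as formaldehyde. I write down what that demands. C4-N1 forms. C4-O6 breaks. C5-N1 breaks. C5-O6 rises to a double bond. The four labelled atoms close a ring of four atoms at the transition state. The isopropyl group moves from oxygen to nitrogen across that ring.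

My questions are these. Where on the path does the transition state lie? How high is it? Do the bonds change at once, or one after the other? And where do the atoms stand at the product end of the stretch?

I need conventions before any numbers. For the bonds, by bond order is meant the Wiberg bond order in the IAO basis, by charge the IAO charge. For the energies, what follows is electronic energy at B3LYP-D3(BJ)/def2-SVP in the gas phase wherever nothing else is named, with each barrier counted from the minimum at the reactant end of the path.

I begin near the reactant end and look at the isopropyl carbon, with oxygen on one side and nitrogen on the other. In the calculation, at 24% of the stretch of the path in which the bonds change the electronic energy at B3LYP-D3(BJ)/def2-SVP in the gas phase is 68.5 kcal/mol above the minimum at the reactant end of the path, with C4-N1 at 2.43 Å (bond order 0.11), C4-O6 at 2.21 Å (0.51), C5-N1 at 1.48 Å (0.92).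

Next I want the top of the path. On its location, the transition state lies at 39% of the stretch of the path in which the bonds change. I look at the same three bonds there: at 39% of the stretch of the path in which the bonds change the electronic energy at B3LYP-D3(BJ)/def2-SVP in the gas phase is 76.9 kcal/mol above the minimum at the reactant end of the path, with C4-N1 at 2.23 Å (bond order 0.33), C4-O6 at 2.44 Å (0.25), C5-N1 at 1.52 Å (0.84). Counted as a barrier, the computed path has a barrier of 76.9 kcal/mol in electronic energy above the minimum at the reactant end of the path at B3LYP-D3(BJ)/def2-SVP in the gas phase. A single-point energy on the same geometries yields a barrier of 80.5 kcal/mol in electronic energy above the minimum at the reactant end of the path at ωB97M-V/def2-TZVP//B3LYP-D3(BJ)/def2-SVP in the gas phase.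

Now the sequence. I take the two bonds at C4. For these, along the path C4-N1 lags behind C4-O6. Then I set the ether bond beside the bond that ties the methylene carbon to nitrogen. Here along the path C4-O6 changes before C5-N1. The halfway marks put positions on this. For the ether bond, C4-O6 reaches half of its change at 27% of the stretch of the path in which the bonds change. For the methylene to nitrogen bond, C5-N1 reaches half of its change at 69% of that stretch. Is there a resting place anywhere in between? The computed profile says that the path has a single stage.

One thing is left. I go to the product end and look at how formaldehyde stands relative to the new amide, and at the bond from nitrogen to the isopropyl carbon. There, at 100% of the stretch of the path in which the bonds change the electronic energy at B3LYP-D3(BJ)/def2-SVP in the gas phase is 26.3 kcal/mol above the minimum at the reactant end of the path, with C4-N1 at 1.50 Å (bond order 0.94), C4-O6 at 2.98 Å (0.00), C5-N1 at 2.34 Å (0.13).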